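At the reactant end of the path the two molecules stand apart, each with its bonds as drawn. One is `C/[N:2]=[N+:9](/C)[O-:4]`, whose reacting atoms run in the sequence N2, N9, O4. Each nitrogen carries a methyl group, N9 bears the formal positive charge and O4 the formal negative charge. The other is `C[C:5]#[CH:1]`, a terminal alkyne in which C5 bears the methyl group, C1 bears the hydrogen, and a triple bond joins the two.

The product is `C[N:2]1[N:9](C)[O:4][CH:1]=[C:5]1C`, a five-membered ring with no formal charges. In this ring N2 is bonded to N9 and C5 and keeps its methyl group, N9 is bonded to N2 and O4 and keeps its methyl group, O4 links N9 to C1, and C1 and C5 are the double-bonded pair. Reading across the drawings, two bonds must form: N2-C5, which joins one end of the three-atom sequence to the methyl-bearing alkyne carbon, and O4-C1, which joins the other end to the hydrogen-bearing carbon. N2-N9, a double bond in the reactant, drops to a single bond. C5-C1, a triple bond in the alkyne, drops to a double bond.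

Three questions are open. How high is the barrier to this ring closure? Where on the path does the transition state lie? And do N2-C5 and O4-C1 change together or one after the other?

In what comes, barriers are counted from the complex of the two partners; unless something else is named they are given in electronic energy, in the gas phase, at B3LYP-D3(BJ)/def2-SVP. Further, the charges are IAO charges and the bond orders are of Wiberg's kind, in the IAO basis.

The two contacts to watch on the climb are N2 to C5 and O4 to C1. At 25% of the stretch of the path in which the bonds change the electronic energy at B3LYP-D3(BJ)/def2-SVP in the gas phase is 24.9 kcal/mol above the complex of the two partners, with N2-C5 at 2.32 Å (bond order 0.16), O4-C1 at 2.16 Å (0.19).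

The next place to look is the summit of the profile. The transition state lies at 45% of the stretch of the path in which the bonds change. For its height the calculation gives a barrier of 30.2 kcal/mol in electronic energy above the complex of the two partners at B3LYP-D3(BJ)/def2-SVP in the gas phase, and beside it a barrier of 33.8 kcal/mol in electronic energy above the complex of the two partners at ωB97M-V/def2-TZVP//B3LYP-D3(BJ)/def2-SVP in the gas phase. Judged by how far the bond changes have come, the transition state is early. Which of the two new bonds has come further at the summit? At the transition state, O4-C1 and N2-C5 are about equally far along.

Past the summit, the same two pairs of atoms remain the ones to follow, now on the product side of the profile. At 73% of the stretch of the path in which the bonds change the electronic energy at B3LYP-D3(BJ)/def2-SVP in the gas phase is 13.3 kcal/mol above the complex of the two partners, with N2-C5 at 1.81 Å (bond order 0.75), O4-C1 at 1.68 Å (0.80).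

The remaining question concerns the whole path. Along the path the bonds change in one stage. For the two new bonds taken one at a time, N2-C5 is half changed at 53% of the stretch of the path in which the bonds change, and O4-C1 is half changed at 53% of that stretch. On their sequence the calculation is plain: along the path O4-C1 and N2-C5 change together.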